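`CC[C:9](=[O:3])[N:7](C)[SiH:5](C)C>>CC/[C:9]([O:3][SiH:5](C)C)=[N:7]\C`

`C[N:7]([C:9](C(F)F)=[O:3])[SiH:5](C)C>>C/[N:7]=[C:9](\C(F)F)[O:3][SiH:5](C)C`

The two reactions drawn here belong to one class: read from left to right, each is a 1,3-shift of a silyl group from nitrogen to oxygen.

One group separates the two starting materials: the ethyl member has an ethyl group on C9, and the difluoromethyl member has a difluoromethyl group on C9, a single carbon bearing two fluorines and one hydrogen. The rest of the drawing is identical. Each starting material is an amide: C9 is the carbonyl carbon, double-bonded to O3 and single-bonded to N7. N7 carries a methyl group and a dimethylsilyl group, and the silicon of that group, Si5, holds two methyl groups and one hydrogen. In both reactions Si5-O3 forms and Si5-N7 breaks. In the same step, C9-O3 drops to a single bond and N7-C9 rises to a double bond. Si5 keeps its methyl groups and its hydrogen. The changed group sits on C9, the middle atom of the N7-C9-O3 unit: C9 is bonded directly to both N7 and O3, and the silicon never bonds to it. The group stays attached to C9, and none of its atoms takes part in a bond that forms or breaks. Each product is a silyl imidate, with the dimethylsilyl group on O3 and the methyl group on N7.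

The barriers are told in electronic energy, in the gas phase; the zero of both barriers is the reactant at its lowest located minimum; at 1.0 kcal/mol or less a gap counts as too close to call; the energies at both levels rest on the geometries optimised at B3LYP-D3(BJ)/def2-SVP. For the ethyl member the barrier at M06-2X/def2-TZVP is 16.8 kcal/mol, for the difluoromethyl member it is 18.6 kcal/mol, a gap of 1.8 kcal/mol with the ethyl member as the lower. At ωB97M-V/def2-TZVP the calculation gives 15.4 kcal/mol for the ethyl member and 16.4 kcal/mol for the difluoromethyl member; the gap, 1.0 kcal/mol, is too close to call. With the change of level the ethyl member's barrier moves by -1.4 kcal/mol and the difluoromethyl member's by -2.2 kcal/mol; taken as the difluoromethyl member's barrier less the ethyl member's, the gap is +1.8 kcal/mol at M06-2X/def2-TZVP and +1.0 kcal/mol at ωB97M-V/def2-TZVP, a move of 0.8 kcal/mol. With 244 pairs of 171 reactions of this class counted, the same change of level moves a barrier by 1.3 kcal/mol in the median and a pair's gap by 0.3 kcal/mol, sizes without sign; eight of ten gaps move by 0.7 kcal/mol or less; 154 of the pairs have a gap that is called at M06-2X/def2-TZVP: at ωB97M-V/def2-TZVP the order is kept in 135 of these, turned round in none and too close to call in 19; this pair is among those counted. If a further pair of this class is in question, the estimate of the gap at ωB97M-V/def2-TZVP is the gap at M06-2X/def2-TZVP, to within 0.7 kcal/mol in eight cases of ten; a single barrier is another matter: its median move, 1.3 kcal/mol, is at least twice the gap's, 0.3 kcal/mol; these numbers leave aside how near either level comes to the truth. This pair's gap moves by 0.8 kcal/mol, beyond the 0.7 kcal/mol that eight of ten keep; the order of the two is called at M06-2X/def2-TZVP and too close to call at ωB97M-V/def2-TZVP.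

How often such an estimate holds was counted on some computed cases of the class; for further cases it may hold less often.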